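The forecaster saw the structures, the bonds that change, the level and the medium, and it saw no number of any calculation. What do those structures hold? The reaction as drawn is `Cl[C:1]([CH:6]=[CH2:4])=[CH2:5].C/[N:7]=[CH:3]/C1CC1>>C[N:7]1[CH2:5][C:1](Cl)=[CH:6][CH2:4][C@@H:3]1C1CC1`. As drawn, from left to right, this step is a hetero-Diels-Alder reaction of a diene with a heterodienophile. Partner A is `[CH2:4]=[CH:6][C:1](=[CH2:5])Cl`, which bears C1, C4, C5 and C6, and partner B is `C/[N:7]=[CH:3]/C1CC1`, which bears C3 and N7.

In partner A the chlorine stands on C1, and C5 and C4 are the two ends of the diene. Partner B carries a cyclopropyl group on C3 and a methyl group on N7. C4 must bond to C3 and C5 must bond to N7, so a six-membered ring closes. Each of C4-C6, C1-C5 and C3-N7 drops to a single bond, and C6-C1 rises to a double bond.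

What could be reasoned from that much? The forecaster reasoned that the imine has no electron-withdrawing group on nitrogen or carbon. It argued that the methyl and cyclopropyl groups would be mildly donating. It expected a poor match between this imine and the diene. The barrier should stand clearly above that of an activated carbon-carbon dienophile.

The forecaster thought that the two new bonds would form out of step. It reasoned that C4-C3 should be further along because the carbon-carbon pairing should be the more favourable one. It also argued that the lone pair and the methyl group on N7 would stand in the way of the approach there. C4-C3 should therefore be the shorter of the two at the transition state. The forecaster inferred a central transition state from forming bonds still beyond bonding length and a diene only partly flattened.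

What has to be known before anything else? Is there a saddle point for this step at all? The calculation locates a transition state with a single imaginary frequency of 487i cm-1, and the path has a single stage.

Then the lengths. How far apart are the two carbons of the new carbon-carbon bond? The optimised structure has a C4-C3 distance of 2.47 Å at the transition state. The forecast of 2.12 Å for C4-C3 came out 0.35 Å too short. And the carbon and nitrogen of the other new bond? Here the structure shows a C5-N7 distance of 1.84 Å. The forecast of 2.40 Å for C5-N7 came out 0.56 Å too long.

How is the motion across the saddle point shared out? Of the stretching of the two forming bonds in the imaginary mode, C5-N7 makes up 73%.

Distances are one measure; what do the bond orders say? Charges are IAO charges and bond orders are Wiberg bond orders in the IAO basis, at B3LYP-D3(BJ)/def2-SVP. Start with the bonds already drawn. Inside partner A the transition state has C6-C1 with a bond order of 1.38 at the transition state, C4-C6 with a bond order of 1.53 and C1-C5 with a bond order of 1.33. Partner B shows C3-N7 with a bond order of 1.52.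

Which of the two forming bonds runs ahead? C4-C3 stands at 27% of its change in bond order, while C5-N7 stands at 56% of its change in bond order. Along the path C4-C3 lags behind C5-N7. The blind forecast that C4-C3 would be further along does not hold. How far has the step as a whole come? On average the two forming bonds stand at 41% of their change in bond order at the transition state. The blind forecast that the transition state would be central holds: the transition state is central.

Now the energies. Unless something else is named, an energy here is an electronic energy with zero-point energy at ωB97M-V/def2-TZVP on geometries from B3LYP-D3(BJ)/def2-SVP in the gas phase and a barrier is counted from the separated molecules. What does it take to bend the partners into this geometry? The electronic distortion energy of partner B at B3LYP-D3(BJ)/def2-SVP in the gas phase, 7.1 kcal/mol, is smaller than that of partner A, 25.9 kcal/mol. The calculation also finds an electronic interaction energy of -11.8 kcal/mol between the two distorted partners at the transition state at B3LYP-D3(BJ)/def2-SVP in the gas phase.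

What does the whole step deliver? It comes with a reaction energy of -28.5 kcal/mol at ωB97M-V/def2-TZVP//B3LYP-D3(BJ)/def2-SVP in the gas phase, in electronic energy with zero-point energy, between the separate, relaxed molecules of the two sides.

And how high is the barrier? A first figure is a 21.3 kcal/mol barrier at B3LYP-D3(BJ)/def2-SVP in the gas phase, in electronic energy, above the separated molecules. The second figure is a 29.3 kcal/mol barrier at ωB97M-V/def2-TZVP//B3LYP-D3(BJ)/def2-SVP in the gas phase, in electronic energy with zero-point energy, above the separated molecules. The blind forecast of 29.0 kcal/mol for the barrier in electronic energy with zero-point energy above the separated molecules at ωB97M-V/def2-TZVP//B3LYP-D3(BJ)/def2-SVP in the gas phase came out 0.3 kcal/mol too low, which counts as a hit. The transition state computed for this step is the endo one.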